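The forecaster thought at once of a cyclic group transfer. I retrace that thought with the structure in front of me: `C[C:2](C)=[N:1][CH:4]1[O:3][C:8]1(C)[CH2:6]C`. It has a three-membered ring of C4, O3 and C8. C8 carries a methyl group and the ethyl group that begins at C6. C4 carries N1, and N1 is doubly bonded to C2, which bears two methyl groups. The product is `C[C:2](C)(/[N:1]=[CH:4]\[C:8](C)=[O:3])[CH2:6]C`. I go through the changes one at a time. C2-C6 forms. C6-C8 breaks. C4-O3 breaks. In the drawing C8-O3 rises to a double bond, C4-N1 rises to a double bond, and C2-N1 drops to a single bond. The ethyl group has moved from C8 to C2, and the small ring is gone.

Now the reasoning behind the estimates. The forecaster pictured the electrons running around the six reacting atoms in a single cyclic array. It reasoned that the migrating unit is a saturated carbon and not a hydrogen, so the transfer should be costly. Against that cost the forecaster expected a driving force from the opening of the small ring, the new carbonyl group and the conjugated product. The forecaster judged that the two methyl groups on C2 would not help the transfer. It thought the methyl group on C8 would support the growing carbonyl group only mildly. On balance it expected a barrier that a ring-opening substrate could still pay. For the geometry, the forecaster expected C6 to sit roughly midway between C8 and C2, with both of its partial bonds long. It reasoned that the cleavage of C4-O3 pays for the alkyl transfer, so this bond should be stretched yet not severed. The forecaster thought bond making and bond breaking were coupled, and it expected a transition state in the middle of the path.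

I turn to the optimised saddle point, where the reacting atoms form a ring of six. I start at the migrating carbon. The new contact shows a C2-C6 distance of 2.43 Å at the transition state, against a C2-C6 distance of 1.55 Å at the product end of the path. On this length, the blind forecast of 2.25 Å for C2-C6 at the transition state came out 0.18 Å too short. On the other side of C6 I find a C6-C8 distance of 2.07 Å, coming from a C6-C8 distance of 1.52 Å at the reactant end of the path. At the saddle point C6 thus sits nearer to C8 than the forecaster's guess of roughly midway put it. Next the ring bond to oxygen. It starts with a C4-O3 distance of 1.44 Å and the saddle point has a C4-O3 distance of 2.26 Å at the transition state. The forecast of 1.95 Å for C4-O3 came out 0.31 Å too short.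

How far has each bond come? One convention is needed: by bond order is meant the Wiberg bond order in the IAO basis, by charge the IAO charge, at B3LYP-D3(BJ)/def2-SVP. With that settled, C4-O3 has covered 90% of the way to its product bond order at the transition state. For the bond that the ethyl group leaves, C6-C8 has covered 51% of the way to its product bond order. For the bond it makes, C2-C6 has covered 30% of the way to its product bond order. I also note that on average the three forming and breaking bonds stand at 57% of their change in bond order. Where along the path does that place the saddle point? The blind forecast that the transition state would be central holds: this is a central transition state.

What remains is the height. Before any energy, the convention: energies are given in electronic energy at M06-2X/def2-TZVP//B3LYP-D3(BJ)/def2-SVP in the gas phase, unless something else is named, and a barrier is counted from the minimum at the reactant end of the path. The calculation arrives at a barrier in electronic energy above the minimum at the reactant end of the path at M06-2X/def2-TZVP//B3LYP-D3(BJ)/def2-SVP in the gas phase that comes to 72.1 kcal/mol. For the height, the blind forecast of 42.0 kcal/mol for the barrier in electronic energy above the minimum at the reactant end of the path at M06-2X/def2-TZVP//B3LYP-D3(BJ)/def2-SVP in the gas phase came out 30.1 kcal/mol too low.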